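Both reactions use the same dipole, `CC(C)(C)[N+:3](=[CH2:7])[O-:6]`: a tert-butyl group on N3, a methylene end at C7, and O6 carrying the negative charge. Both also run the same way round, drawn here for the methyl case: `CC(C)(C)[N+:3](=[CH2:7])[O-:6].C[CH:4]=[CH2:2]>>CC(C)(C)[N:3]1[CH2:7][C@H:4](C)[CH2:2][O:6]1`. Two bonds form, C7-C4 and O6-C2, and N3, C7, C4, C2 and O6 close into a ring of five atoms. C7-N3 drops to a single bond, C4-C2 drops to a single bond, and the formal charges on N3 and O6 are gone in the product.

What differs is one group on the alkene. The methyl member uses `C[CH:4]=[CH2:2]`; the carbamoyl member uses `NC(=O)[CH:4]=[CH2:2]`. That group stands on C4, an atom that gains a bond, and C2 is its neighbour in the double bond. Nothing else in either partner differs.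

That leaves plain questions for a synthetic chemist. How high is each barrier? Does the swap touch only the bond forming at C4, or does O6-C2 at the neighbouring carbon respond too? And where does each reaction end?

Unless something else is named, an energy here is an electronic energy at ωB97M-V/def2-TZVP on geometries from B3LYP-D3(BJ)/def2-SVP in the gas phase and a barrier is counted from the separated molecules. With the group swapped, from the methyl member to the carbamoyl member the barrier in electronic energy above the separated molecules at ωB97M-V/def2-TZVP//B3LYP-D3(BJ)/def2-SVP in the gas phase goes down by 5.6 kcal/mol, from 15.3 kcal/mol to 9.7 kcal/mol. For comparison, the barrier in electronic energy above the separated molecules at B3LYP-D3(BJ)/def2-SVP in the gas phase for the methyl member, 10.3 kcal/mol, is higher than that for the carbamoyl member, 5.4 kcal/mol.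

Now the two transition states. In the calculation the methyl member has an exo transition state, and the carbamoyl member an exo one, with the amide carbonyl group s-trans to the reacting C4-C2 double bond. The group stands on C4. The bond to ask about next is C7-C4, the one that forms at that carbon. C7-C4 at the transition state of the methyl member, 2.11 Å, is shorter than that bond at the transition state of the carbamoyl member, 2.16 Å. Then comes O6-C2, at the neighbouring carbon C2. O6-C2 at the transition state of the methyl member, 2.13 Å, is longer than that bond at the transition state of the carbamoyl member, 2.00 Å.

Bond orders are Wiberg bond orders in the IAO basis, at B3LYP-D3(BJ)/def2-SVP. Within the carbamoyl member, how do the two new bonds compare? At the transition state of the carbamoyl member, O6-C2 and C7-C4 are about equally far along. Seen as a pair across the two members, the two members are about the same in the mean share of their change in bond order that the two forming bonds have made and the synchronicity, all at the transition state. On the position of the saddle point along the path, the transition state is central in both members.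

Both reactions finish in the five-membered ring, and the reaction energy in electronic energy between the separate, relaxed molecules of the two sides at ωB97M-V/def2-TZVP//B3LYP-D3(BJ)/def2-SVP in the gas phase for the carbamoyl member, -35.3 kcal/mol, is lower than that for the methyl member, -31.8 kcal/mol.

Which of the two distances at the transition state goes with the barrier in this pair?

In this pair the lower barrier in electronic energy above the separated molecules at ωB97M-V/def2-TZVP//B3LYP-D3(BJ)/def2-SVP in the gas phase goes with the shorter O6-C2 distance at the transition state.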